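`[Au+:3]<-1(<-[C:1](C)#[C:4]1c1c(ccc(c1)Sc1c2ccccc2ccn1)[NH2:2])<-[C:5]1N(CCN1c1c(cc(C)cc1C)C)c1c(cc(cc1C)C)C>>[Au:3](<-[C:5]1N(CCN1c1c(C)cc(cc1C)C)c1c(C)cc(cc1C)C)[C:4]1c2cc(ccc2[NH2+:2][C:1]=1C)Sc1nccc2ccccc12`

Start at the far end, with the isoquinoline: its carbon next to the ring nitrogen is bonded to a sulfur atom, and that sulfur sits on a benzene ring. That benzene ring carries the amine N2 para to the sulfur, and the ring carbon next to the one bearing N2 holds the alkyne carbon C4. C4 is triple-bonded to C1, which carries a methyl group, and this pair leads to the metal, the gold atom Au3. The ligands of Au3 at the start include a dimesityl imidazolidinylidene carbene. The source of coordinates and energies is OrbMol v2 (a neural network potential). Arrows in the drawing mark atoms through which ligands lend electrons to the metal, and arrows from neighbouring carbons stand together for one side-on hold. What happens here is the attack of an ortho heteroatom on an aryl alkyne bound to gold. The system carries a single positive charge in all, and the counterion was left out. This is one step of the cycle, from a complex treated as formed. As the drawing has it, C1-N2 forms, and Au3-C1 breaks.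

The forecaster had the drawing, the kind of step, the method and a note on the starting form, and no number. The forecaster took the saturated carbene for a strong donor that left gold a little less electrophilic than a phosphine would, favoured a firm gold-carbon sigma bond at C4, and kept its mesityl groups away from the reaction. It judged N2 a fairly good nucleophile, with its lone pair partly delocalised into the ring and the para sulfur of little effect. The main cost looked geometric: the alkyne had to bend and gold had to slip towards C4 before N2 could reach the face of C1 away from the metal, while the methyl group on C1 added some hindrance and helped carry the growing positive charge. That pointed to a moderate barrier. The new carbon-nitrogen sigma bond and vinyl gold bond promised a gain, but the charge landed on an ammonium nitrogen, poorly supported in the gas phase, and the pyrrole ring could not become fully aromatic until a proton left, which suggested only mild exothermicity. It placed the saddle point fairly early to central, with the bond between C1 and N2 well begun and gold already largely slipped onto C4, leaving the contact between Au3 and C1 stretched.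

OrbMol v2 was fitted to ωB97M-V/def2-TZVPD; a small network taught at this level on similar steps corrected the electronic energies. Zero-point energy is left out of the electronic energies. Energies are gas-phase electronic energy, measured from the starting form. The step passes over a saddle point 13.6 kcal/mol above the start. A single starting conformer underlies the barrier. For the barrier the forecast was 15.0 kcal/mol, 1.4 kcal/mol too high. The end lies 5.7 kcal/mol below the start. On the end minus the start the forecaster said -7.0 kcal/mol, which is 1.3 kcal/mol too low.

How far has the ring closure come at the top of the climb? C1-N2 runs from 2.28 Å in the transition state to 1.52 Å in the product form. For C1-N2 at the transition state the guess came to 2.02 Å, 0.26 Å too short. And how far has gold moved away from C1? Au3-C1 moves from 2.24 Å through 2.69 Å at the saddle to 3.05 Å. The guess of 2.70 Å for Au3-C1 at the saddle proved 0.01 Å too long. What happens around the metal meanwhile? Au3-C4 is 2.23 Å in the reactant form, 2.08 Å in the transition structure and 2.04 Å in the product form. At the saddle point the angle Au3-C4-C1 comes to 105°; it is 75° in the reactant form and 128° in the product form. At the transition state C4-C1 comes to 1.26 Å; it is 1.23 Å in the reactant form and 1.33 Å in the product form. At the transition state Au3-C5 is 2.03 Å; it is 2.04 Å in the reactant form and 2.04 Å in the product form. The angle C5-Au3-C4 is 177° both at the transition state and in the product form.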